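`NN=[N+:4]=[CH-:7].[H]/N=[CH:2]/C`

Before any number is trusted, it pays to ask which atoms are actually involved. The reacting atoms form a ring of three: C7, C2 and H2. C7 is the carbon that carries the formal negative charge in `NN=[N+:4]=[CH-:7]`, where it is drawn with a double bond to the positively charged N4. C2 is the imine carbon of `[H]/N=[CH:2]/C`, and it bears a methyl group, the imine nitrogen and H2. In the product `[H]/N=[C:2](/C)[CH2:7]/[N:4]=N/N` the former H2 sits on C7, and C7 is bonded to C2. Reading the drawn structures against each other gives the list of changes. C7-H2 forms. C7-C2 forms. C2-H2 breaks. The carbon C7 thus inserts itself between C2 and its hydrogen, and N4 ends up drawn with a single bond to C7 and a double bond to its neighbouring nitrogen.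

That much is bookkeeping. What remains open has to be put as questions. Where on the path does the transition state lie? How high is it? Does the carbon-carbon bond close along with the hydrogen transfer, or does one of these events come first? And how much of the C7-C2 bond is in place near the product end?

None of these questions can be handled until it is clear what the quantities mean. For bonding, charges are IAO charges and bond orders are Wiberg bond orders in the IAO basis. For the energetics, energies are given in electronic energy at B3LYP-D3(BJ)/def2-SVP in the gas phase, unless something else is named, and a barrier is counted from the complex of the two partners.

The place to look first is the top of the path, and there the thing to watch is H2 between its two carbons, with the C7-C2 distance beside it. In the calculation, at 40% of the stretch of the path in which the bonds change the electronic energy at B3LYP-D3(BJ)/def2-SVP in the gas phase is 19.1 kcal/mol above the complex of the two partners, with C7-H2 at 1.29 Å (bond order 0.49), C7-C2 at 2.37 Å (0.25), C2-H2 at 1.34 Å (0.43). This is the saddle point itself: the transition state comes at 40% of the stretch of the path in which the bonds change. A sceptic then asks how that position is to be graded, and the answer is that judged by how far the bond changes have come, the transition state is central.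

How much does the height depend on the method? The path's own level yields a barrier in electronic energy above the complex of the two partners at B3LYP-D3(BJ)/def2-SVP in the gas phase that comes to 19.1 kcal/mol. A single-point energy on the same geometry gives a barrier in electronic energy above the complex of the two partners at ωB97M-V/def2-TZVP//B3LYP-D3(BJ)/def2-SVP in the gas phase that comes to 25.0 kcal/mol.

Next comes the question of sequence, which a single point of the path cannot decide alone. What has to be known is where each bond passes the midpoint of its change. For the hydrogen's new bond, C7-H2 is half changed at 39% of the stretch of the path in which the bonds change. For the carbon-carbon bond, C7-C2 is half changed at 61% of that stretch. Followed over the whole stretch, along the path C7-H2 changes before C7-C2. Does this amount to a separate second event with its own intermediate? Computed from end to end, the path runs in one stage.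

What is left to check is the product end. There the hydrogen question is no longer the interesting one; the item to inspect is the distance between C7 and C2, and the energy that goes with it. The optimised path shows that at 96% of the stretch of the path in which the bonds change the electronic energy at B3LYP-D3(BJ)/def2-SVP in the gas phase is 28.0 kcal/mol below the complex of the two partners, with C7-H2 at 1.10 Å (bond order 0.94), C7-C2 at 1.97 Å (0.79), C2-H2 at 2.40 Å (0.00).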